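`CO[C:3]1=[CH:8][CH:6]=[CH:9]C1.FC(F)(F)[CH:7]=[O:1]`

Two bonds have to be made in this step: C9-C7 forms and C3-O1 forms. No bond is broken outright. Within the ring of `CO[C:3]1=[CH:8][CH:6]=[CH:9]C1`, C9-C6 drops to a single bond and C8-C3 drops to a single bond, while C6-C8 rises to a double bond between them. In `[O:1]=[CH:7]C(F)(F)F`, C7-O1 drops to a single bond. C3 carries the methoxy group and C7 the trifluoromethyl group, and the oxygen O1 ends up bonded to the carbon that already holds an oxygen substituent. The whole change reads `CO[C:3]1=[CH:8][CH:6]=[CH:9]C1.FC(F)(F)[CH:7]=[O:1]>>CO[C@:3]12C[C@H:9]([CH:6]=[CH:8]1)[C@@H:7](C(F)(F)F)[O:1]2`, and the product `CO[C@@]12C=C[C@@H](C1)[C@@H](C(F)(F)F)O2` is bicyclic. At the saddle point the reacting atoms form a ring of six, and the arrangement located is the exo one.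

With the bond changes settled by the drawings, what remains open is a matter of energy. How high does this saddle point lie? And does one set of geometries yield one number, or several?

A convention has to be fixed before any value is quoted: barriers are counted from the separated molecules; unless something else is named they are given in electronic energy, in the gas phase, at ωB97M-V/def2-TZVP//B3LYP-D3(BJ)/def2-SVP. For this saddle point the calculation gives a barrier in electronic energy above the separated molecules at ωB97M-V/def2-TZVP//B3LYP-D3(BJ)/def2-SVP in the gas phase that comes to 4.9 kcal/mol.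

That figure belongs to one choice of method. What do the other methods return when the geometries are held fixed? Set side by side, the barrier in electronic energy above the separated molecules in the gas phase, always with the saddle point and the minima on both sides as optimised at B3LYP-D3(BJ)/def2-SVP, comes to -0.3 kcal/mol at B3LYP-D3(BJ)/def2-SVP, 4.4 kcal/mol at B3LYP-D3(BJ)/def2-TZVP, 1.5 kcal/mol at PBE0-D3(BJ)/def2-TZVP, 4.8 kcal/mol at ωB97X-D/6-311+G(d,p) and 4.9 kcal/mol at ωB97M-V/def2-TZVP.

Each of these values can also be stated as a displacement from the value obtained at the level of the geometry itself. Keeping the functional and changing the basis, set against B3LYP-D3(BJ)/def2-SVP, B3LYP-D3(BJ)/def2-TZVP//B3LYP-D3(BJ)/def2-SVP raises the barrier, counted from the separated molecules, by 4.7 kcal/mol, both in electronic energy in the gas phase. For the second functional, set against B3LYP-D3(BJ)/def2-SVP, PBE0-D3(BJ)/def2-TZVP//B3LYP-D3(BJ)/def2-SVP raises the barrier, counted from the separated molecules, by 1.8 kcal/mol, both in electronic energy in the gas phase. For the third, set against B3LYP-D3(BJ)/def2-SVP, ωB97X-D/6-311+G(d,p)//B3LYP-D3(BJ)/def2-SVP raises the barrier, counted from the separated molecules, by 5.1 kcal/mol, both in electronic energy in the gas phase.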